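Exam question: for the step `C/[C:9](N)=[C:5](\C)C[C:1](N)=[O:4]>>C[C:9]1(N)[O:4][C:1]2(N)C[C:5]21C`, what barrier does each level of theory give, and how far does each number lie from the one at the level where the geometry was found?

At the saddle point the reacting atoms form a ring of four atoms: C1, C5, C9 and O4. In the reactant `C/[C:9](N)=[C:5](\C)C[C:1](N)=[O:4]`, C1 is the carbonyl carbon, bearing an amino group and doubly bonded to O4. C9 and C5 are the two ends of the carbon-carbon double bond. C9 bears an amino group and a methyl group, while C5 bears a methyl group and the methylene group that links it to C1.

Two new bonds are needed, C1-C5 and C9-O4. C9-C5 drops to a single bond, and C1-O4 drops to a single bond. The product `C[C:9]1(N)[O:4][C:1]2(N)C[C:5]12C` then holds a ring of four atoms, C1, C5, C9 and O4, and a ring of three atoms, made of C1, C5 and the methylene carbon.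

The saddle point and the minima on both sides were optimised at B3LYP-D3(BJ)/def2-SVP in the gas phase, and every other level here is a single point on those geometries. Two questions are open. How high is the saddle point above the reactant minimum, and how far apart are the two minima? Each level answers both.

Unless something else is named, an energy here is an electronic energy at B3LYP-D3(BJ)/def2-SVP in the gas phase, and a barrier is counted from the minimum at the reactant end of the path. The calculation gives a barrier of 67.7 kcal/mol in electronic energy above the minimum at the reactant end of the path at B3LYP-D3(BJ)/def2-SVP in the gas phase. The two ends of the path are separated by a reaction energy of 46.2 kcal/mol in electronic energy between the minima at the two ends of the path at B3LYP-D3(BJ)/def2-SVP in the gas phase.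

Next comes B3LYP/def2-SVP, on the same basis set. This single point gives a barrier of 68.3 kcal/mol in electronic energy above the minimum at the reactant end of the path at B3LYP/def2-SVP//B3LYP-D3(BJ)/def2-SVP in the gas phase. For the two ends of the path it has a reaction energy of 46.0 kcal/mol in electronic energy between the minima at the two ends of the path at B3LYP/def2-SVP//B3LYP-D3(BJ)/def2-SVP in the gas phase. At B3LYP-D3(BJ)/def2-SVP, in electronic energy, the D3(BJ) dispersion term moves the barrier, counted from the minimum at the reactant end of the path, by 0.6 kcal/mol, which counts as about the same.

Then both parts of the name change, and M06-2X/def2-TZVP is the next single point. The saddle point now comes out with a barrier of 67.0 kcal/mol in electronic energy above the minimum at the reactant end of the path at M06-2X/def2-TZVP//B3LYP-D3(BJ)/def2-SVP in the gas phase. The two minima are separated by a reaction energy of 39.7 kcal/mol in electronic energy between the minima at the two ends of the path at M06-2X/def2-TZVP//B3LYP-D3(BJ)/def2-SVP in the gas phase. Going from B3LYP-D3(BJ)/def2-SVP to M06-2X/def2-TZVP//B3LYP-D3(BJ)/def2-SVP, in electronic energy in the gas phase, moves the barrier, counted from the minimum at the reactant end of the path, by 0.7 kcal/mol, which counts as about the same.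

The last single point stands on the same optimised structures. Here the calculation has a barrier of 65.7 kcal/mol in electronic energy above the minimum at the reactant end of the path at ωB97M-V/def2-TZVP//B3LYP-D3(BJ)/def2-SVP in the gas phase. The two minima stand apart by a reaction energy of 39.6 kcal/mol in electronic energy between the minima at the two ends of the path at ωB97M-V/def2-TZVP//B3LYP-D3(BJ)/def2-SVP in the gas phase. Going from B3LYP-D3(BJ)/def2-SVP to ωB97M-V/def2-TZVP//B3LYP-D3(BJ)/def2-SVP, in electronic energy in the gas phase, lowers the barrier, counted from the minimum at the reactant end of the path, by 2.0 kcal/mol.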